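`C/[CH:7]=[CH:8]/[CH2:5][SiH2:4]c1ccc(C(F)(F)F)cc1`

Across six members that differ in the group on Si4, how high is the barrier for carrying Si4 from C5 to C7, and which other quantity changes from member to member along with it?

The reaction is the same in all six, and the 4-(trifluoromethyl)phenyl member can stand for them: `C/[CH:7]=[CH:8]/[CH2:5][SiH2:4]c1ccc(C(F)(F)F)cc1>>C[C@H:7]([CH:8]=[CH2:5])[SiH2:4]c1ccc(C(F)(F)F)cc1`. Si4 starts on C5, the methylene end of a four-carbon chain, while C8 and C7 carry the double bond and C7 bears a methyl group. In the product, Si4 is bonded to C7, which keeps its methyl group, and C5 and C8 make up a vinyl group. Si4-C7 forms and Si4-C5 breaks. Along the chain, C5-C8 rises to a double bond and C8-C7 drops to a single bond. C8 stands between C5 and C7 and is bonded to Si4 on neither side of the reaction. Reactant and product are isomers: no atom enters or leaves.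

Si4 also bears two hydrogens and one further group, and these stay on it throughout. That further group is the one thing that varies. It is bonded directly to the silicon that moves, and it stands on none of C5, C8 and C7, whose substituents are the same in all six reactants.

The drawn structures sort the members into three kinds. Five members carry a benzene ring on Si4, and one carries a saturated carbon. In four of the five, the substituent stands para to the ring carbon bonded to Si4: these are the 4-(trifluoromethyl)phenyl, 4-nitrophenyl, 4-methoxyphenyl and 4-acetylphenyl members. The atom that joins the para substituent to the ring is carbon in the trifluoromethyl and acetyl groups, nitrogen in the nitro group and oxygen in the methoxy group. In the 3-nitrophenyl member, `C/[CH:7]=[CH:8]/[CH2:5][SiH2:4]c1cccc([N+](=O)[O-])c1`, the nitro group stands meta. Its partner `C/[CH:7]=[CH:8]/[CH2:5][SiH2:4]c1ccc([N+](=O)[O-])cc1` carries the same group at the para position, and these two differ in the place of a group alone. The tert-butyl member, `C/[CH:7]=[CH:8]/[CH2:5][SiH2:4]C(C)(C)C`, has no ring: Si4 is bonded to a carbon that carries three methyl groups.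

Three questions come out of these structures. How high is the barrier in each member? Does the reaction energy change along with it? And what do Si4-C7 and Si4-C5 look like at the transition state?

The barriers are the place to start. Barriers are counted from the reactant at its lowest located minimum; unless something else is named they are given in electronic energy, in the gas phase, at ωB97M-V/def2-TZVP//B3LYP-D3(BJ)/def2-SVP. Take the trifluoromethyl and para nitro groups as the opening pair: the barrier in electronic energy above the reactant at its lowest located minimum at ωB97M-V/def2-TZVP//B3LYP-D3(BJ)/def2-SVP in the gas phase for the 4-(trifluoromethyl)phenyl member, 46.0 kcal/mol, and that for the 4-nitrophenyl member, 46.0 kcal/mol, are about the same. Next stand the two para groups still open, methoxy and acetyl: the barrier in electronic energy above the reactant at its lowest located minimum at ωB97M-V/def2-TZVP//B3LYP-D3(BJ)/def2-SVP in the gas phase for the 4-methoxyphenyl member, 45.9 kcal/mol, and that for the 4-acetylphenyl member, 46.2 kcal/mol, are about the same. That leaves the meta nitro ring and the saturated carbon: the barrier in electronic energy above the reactant at its lowest located minimum at ωB97M-V/def2-TZVP//B3LYP-D3(BJ)/def2-SVP in the gas phase for the 3-nitrophenyl member, 46.3 kcal/mol, and that for the tert-butyl member, 47.0 kcal/mol, are about the same. Over all six members the calculation finds a range of 1.1 kcal/mol between the lowest and the highest value of the barrier in electronic energy above the reactant at its lowest located minimum at ωB97M-V/def2-TZVP//B3LYP-D3(BJ)/def2-SVP in the gas phase in the series.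

Now the reaction energies, the second quantity to set beside the barriers. In rising order of the reaction energy in electronic energy between the separate, relaxed molecules of the two sides at ωB97M-V/def2-TZVP//B3LYP-D3(BJ)/def2-SVP in the gas phase: the 4-methoxyphenyl member, 3.2 kcal/mol, and the 4-(trifluoromethyl)phenyl member, 3.4 kcal/mol, and the 4-acetylphenyl member, 3.4 kcal/mol, and the 4-nitrophenyl member, 3.5 kcal/mol, and the tert-butyl member, 3.5 kcal/mol, and the 3-nitrophenyl member, 3.9 kcal/mol, about the same.

The third question concerns the transition state, where Si4-C5 and Si4-C7 are both in play. Bond orders are Wiberg bond orders in the IAO basis, at B3LYP-D3(BJ)/def2-SVP. Where does this point stand on the path? The transition state is central in all six members. How far has the bond order of each bond moved toward the product? The two bonds can be read side by side, beginning with the trifluoromethyl ring: Si4-C7 has covered 31% of the way to its product bond order at the transition state of the 4-(trifluoromethyl)phenyl member, and Si4-C5 has covered 72% of the way to its product bond order. Turning to the methoxy ring, Si4-C7 has covered 30% of the way to its product bond order at the transition state of the 4-methoxyphenyl member, and Si4-C5 has covered 73% of the way to its product bond order. With a saturated carbon on Si4, Si4-C7 has covered 31% of the way to its product bond order at the transition state of the tert-butyl member, and Si4-C5 has covered 74% of the way to its product bond order.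

The three remaining members face the same question: which of the two bonds has come further? At the transition state of the 4-nitrophenyl member, Si4-C5 is further along than Si4-C7. At the transition state of the 4-acetylphenyl member, Si4-C5 is further along than Si4-C7, and at the transition state of the 3-nitrophenyl member, Si4-C7 is less advanced than Si4-C5.

Distances give a second view of the same point on the path. How long are Si4-C7 and Si4-C5 in each member? Again the trifluoromethyl ring opens: Si4-C7 at the transition state of the 4-(trifluoromethyl)phenyl member, 2.29 Å, is shorter than Si4-C5, 2.33 Å. The two nitro rings, para and meta, stand side by side: Si4-C7 at the transition state of the 4-nitrophenyl member, 2.28 Å, is shorter than Si4-C5, 2.33 Å, and Si4-C5 at the transition state of the 3-nitrophenyl member, 2.33 Å, is longer than Si4-C7, 2.28 Å. For the acetyl ring, Si4-C5 at the transition state of the 4-acetylphenyl member, 2.34 Å, is longer than Si4-C7, 2.29 Å. The optimised structure with the methoxy ring has Si4-C7 at 2.31 Å and Si4-C5 at 2.34 Å at the transition state of the 4-methoxyphenyl member. Si4-C5 at the transition state of the tert-butyl member, 2.37 Å, is longer than Si4-C7, 2.29 Å.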